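A methoxy group sits on one alkyne carbon and a hydrogen on the other in `CC(C)C[C:2]([C:4](C)=[O:7])=[C:10]=[O:6].CO[C:3]#[CH:5]>>CO[c:3]1[c:10](=[O:6])[c:2](CC(C)C)[c:4](C)[o:7][cH:5]1`. As drawn, from left to right, this step is a [4+2] cycloaddition of an alpha-oxoketene with an alkyne to a 4H-pyran-4-one. The alpha-oxoketene `C[C:4](=[O:7])[C:2](=[C:10]=[O:6])CC(C)C` has its centre at C2, which carries an isobutyl group, the acetyl carbon C4, and the ketene carbon C10 through a double bond. C10 holds O6 by a second double bond, giving the cumulated chain C2, C10, O6. C4 bears a methyl group and is doubly bonded to O7, a terminal oxygen with nothing else attached. The four atoms O7, C4, C2 and C10 form a chain of alternating bonds: double between O7 and C4, single between C4 and C2, double between C2 and C10. The alkyne `[CH:5]#[C:3]OC` is methoxyacetylene: C3 bears the methoxy oxygen, C5 bears the hydrogen, and a triple bond joins them. Two bonds form between the ends of the chain and the ends of the alkyne: O7-C5 joins the acetyl oxygen to the hydrogen-bearing alkyne carbon, and C10-C3 joins the ketene carbon to the methoxy-bearing alkyne carbon. Within the chain, O7-C4 drops to a single bond, C4-C2 rises to a double bond, and C2-C10 drops to a single bond. In the former alkyne, C5-C3 drops to a double bond. The product `CO[c:3]1[cH:5][o:7][c:4](C)[c:2](CC(C)C)[c:10]1=[O:6]` holds a new ring of six atoms with O7 as its ring oxygen; C3 keeps the methoxy group, C5 its hydrogen, and C10 now stands in the ring as a carbonyl carbon bearing O6. Counted from the separated molecules: electronic energies, gas phase, geometries from B3LYP-D3(BJ)/def2-SVP throughout. The barrier of this step: 20.8 kcal/mol at B3LYP-D3(BJ)/def2-SVP; 24.3 kcal/mol at B3LYP-D3(BJ)/def2-TZVP; the move, +3.5 kcal/mol. Over 127 steps of the class, computed alike, that change has a median of +3.4 kcal/mol; its middle eight tenths run from +2.9 kcal/mol to +4.1 kcal/mol: this step lies inside that span. A next step of this class computed alike: its barrier at B3LYP-D3(BJ)/def2-SVP plus the class's median, give or take 0.7 kcal/mol, is what to expect at B3LYP-D3(BJ)/def2-TZVP: it held in eight of ten or more of these steps. For this step too the sum came within the allowance: 24.2 kcal/mol, 0.1 kcal/mol from its barrier at B3LYP-D3(BJ)/def2-TZVP; with nothing added the two barriers lie 3.5 kcal/mol apart; this step is itself among the 127 steps counted.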